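The forecaster had the drawn structures, the bonds that change, the level of theory and the medium, and it had no number from the calculation. All it could do was read the molecules and reason forward from them. The drawing it worked from runs from left to right as `C/[N:1]=[N+:8](\C)[N-:3]c1ccccc1Cl.Cl[C:9]#[CH:2]>>C[N:1]1[N:8](C)[N:3](c2ccccc2Cl)[CH:2]=[C:9]1Cl`.

The step drawn here, read from left to right, is a 1,3-dipolar cycloaddition of an azimine to an alkyne.

Partner A is `C/[N:1]=[N+:8](\C)[N-:3]c1ccccc1Cl`, which bears N1, N3 and N8, and partner B is `[CH:2]#[C:9]Cl`, which bears C2 and C9.

Reading the drawing, N1 carries a methyl group and a double bond to N8. N8 carries the second methyl group and the positive charge. N3 carries the negative charge and a phenyl ring with a chlorine beside the point of attachment. On the alkyne, C9 bears the chlorine and C2 bears the hydrogen. Two bonds form, N1-C9 and N3-C2, and the product is a five-membered ring of N1, N8, N3, C2 and C9. N1-N8 drops to a single bond, and C9-C2 is drawn triple on the left and double on the right.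

The forecaster reasoned that the two methyl groups would push density into the nitrogen chain. The filled orbital of the dipole should therefore dominate the contact with the empty orbital of the alkyne. C2 should be the more exposed and more electrophilic end of the alkyne, since the pull of chlorine was expected to leave that remote carbon easier to attack. The forecaster judged N3 the more nucleophilic end of the dipole, because N1 was thought to be tied up in its double bond to N8. The forecaster expected N3-C2 to be the short forming bond at the transition state and N1-C9 to be clearly longer. The forecaster reasoned that azimines would be reactive dipoles and that the alkyne would still have to bend, and it guessed a figure for the climb above the complex of the two partners. The forecaster expected a central transition state, with both new bonds still long and the alkyne only partly bent.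

Now to the calculation. The optimised structure at the saddle point has a single imaginary frequency of 356i cm-1, and along the path the bonds change in one stage.

Take the bond to the chlorine-bearing carbon. The saddle point has an N1-C9 distance of 2.15 Å at the transition state, and the ring ends up with an N1-C9 distance of 1.40 Å at the product end of the path. The blind forecast of 2.35 Å for N1-C9 at the transition state was 0.20 Å too long.

The other new bond sits on the nitrogen with the phenyl ring. Here the structure has an N3-C2 distance of 2.13 Å, and the ring ends up with an N3-C2 distance of 1.45 Å at the product end of the path. The blind forecast of 2.15 Å for N3-C2 at the transition state was 0.02 Å too long, which counts as a hit. Side by side, N1-C9 at the transition state, 2.15 Å, and N3-C2, 2.13 Å, are about the same.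

Lengths are one view of the bonds. Bond orders are Wiberg bond orders in the IAO basis and charges are IAO charges, at B3LYP-D3(BJ)/def2-SVP. Of the two new bonds, the bond order of N1-C9 at the transition state, 0.32, and that of N3-C2, 0.34, are about the same. The bonds present in the partners have a bond order of 1.33 for N1-N8 at the transition state, a bond order of 1.27 for N8-N3 and a bond order of 2.44 for C9-C2. For the new bonds, N1-C9 has made 29% of its change in bond order, and N3-C2 has made 33% of its change in bond order. The two forming bonds have made 31% of their change in bond order on average. The blind forecast that the transition state would be central does not hold: this is an early transition state.

Electrons shift between the molecules on the way up: partner A has given up 0.09 e of charge at the transition state, and partner B has taken up 0.09 e of charge at the transition state. On the frontier orbitals, the gap from the HOMO of partner B to the LUMO of partner A at B3LYP-D3(BJ)/def2-SVP, 6.1 eV, is smaller than the gap from the HOMO of partner A to the LUMO of partner B at B3LYP-D3(BJ)/def2-SVP, 6.5 eV.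

What remains is the price of the step. The level is ωB97M-V/def2-TZVP//B3LYP-D3(BJ)/def2-SVP in the gas phase and the energies are given in electronic energy, unless something else is named; a barrier is counted from the complex of the two partners. The electronic distortion energy of partner B at B3LYP-D3(BJ)/def2-SVP in the gas phase, 13.2 kcal/mol, is smaller than that of partner A, 16.4 kcal/mol. On the energy ledger, the 16.4 kcal/mol of electronic energy to distort partner A, the 13.2 kcal/mol of electronic energy to distort partner B and the electronic interaction energy of -11.7 kcal/mol between them add up to the barrier of 17.9 kcal/mol in electronic energy above the separated molecules at B3LYP-D3(BJ)/def2-SVP in the gas phase.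

Across the whole step, the calculation gives a -59.4 kcal/mol reaction energy in electronic energy between the minima at the two ends of the path at ωB97M-V/def2-TZVP//B3LYP-D3(BJ)/def2-SVP in the gas phase. The climb itself comes out as a barrier in electronic energy above the complex of the two partners at ωB97M-V/def2-TZVP//B3LYP-D3(BJ)/def2-SVP in the gas phase that comes to 18.2 kcal/mol. The blind forecast of 18.0 kcal/mol for the barrier in electronic energy above the complex of the two partners at ωB97M-V/def2-TZVP//B3LYP-D3(BJ)/def2-SVP in the gas phase was 0.2 kcal/mol too low, which counts as a hit.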